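`CC(C)/[CH:2]=[S+:8]/[O-:9].C/[CH:4]=[CH:7]/C>>CC(C)[C@@H:2]1[S:8][O:9][C@@H:7](C)[C@@H:4]1C`

`CC(C)/[CH:2]=[S+:8]/[O-:9].C/[CH:7]=[CH:4]/C=O>>CC(C)[C@H:2]1[S:8][O:9][C@H:7](C)[C@H:4]1C=O`

Taken from left to right as drawn, the one reaction is a 1,3-dipolar cycloaddition of a sulfine (a thiocarbonyl oxide) to an alkene and so is the other.

The single change between the two structures is the group on C4: the methyl member has a methyl group there, the formyl member a formyl group. On the left-hand side of each reaction stand two separate molecules: the sulfine, in which C2 is double-bonded to S8 and S8 carries O9, with a positive formal charge on S8 and a negative one on O9; and an alkene with the double bond C4-C7. On the right-hand side stands one molecule, a neutral five-membered ring of C2, S8, O9, C7 and C4. Two bonds form in both members: C2-C4 joins the carbon of the sulfine to one alkene carbon, and O9-C7 joins the oxygen to the other. C2-S8 drops to a single bond, and C4-C7 drops to a single bond. None of the atom pairs bonded on the left-hand side is parted on the right-hand side. The changed group is bonded directly to C4, an atom whose bonds change: on the left-hand side it sits on a carbon of the double bond, and on the right-hand side on the ring carbon that carries the new bond to C2 and lies next to C7.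

Both reaction energies are defined alike: the difference between the separate, relaxed molecules of the two sides, with the left-hand side subtracted; neither the kind of energy nor the medium changes: each number is an electronic reaction energy in the gas phase; a difference of 1.0 kcal/mol or less is too close to call; above that, the lower reaction energy is the more negative or less positive one; the same structures, those optimised at B3LYP-D3(BJ)/def2-SVP, are used at both levels.

At B3LYP-D3(BJ)/def2-SVP the reaction energy of the methyl member is -43.7 kcal/mol and that of the formyl member -39.5 kcal/mol; the difference comes to 4.2 kcal/mol, and the lower value belongs to the methyl member.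

The reaction energies at ωB97M-V/def2-TZVP are -35.7 kcal/mol (the methyl member) and -31.0 kcal/mol (the formyl member); the methyl member's reaction energy is the lower of the two, by 4.7 kcal/mol.

On paper, the formyl member's reaction forwards and the methyl member's backwards add up to an exchange, whose energy is the formyl member's reaction energy less the methyl member's.

The methyl member's reaction energy shifts by +8.0 kcal/mol between B3LYP-D3(BJ)/def2-SVP and ωB97M-V/def2-TZVP; the formyl member's shifts by +8.5 kcal/mol; the difference was +4.2 kcal/mol and becomes +4.7 kcal/mol: a change of 0.5 kcal/mol.

From 376 reactions of this class 480 pairs were formed and counted: a reaction energy shifts by 8.2 kcal/mol in the median, a difference by 0.8 kcal/mol (sizes only); eight in ten differences change by 1.7 kcal/mol at most; ranking is possible at B3LYP-D3(BJ)/def2-SVP for 374 pairs: at ωB97M-V/def2-TZVP the ranking comes out the same in 318, opposite in 3, too close to call in 53; that count includes this pair.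

For a pair of the class that was not counted, the difference at B3LYP-D3(BJ)/def2-SVP is kept as the estimate at ωB97M-V/def2-TZVP, with 1.7 kcal/mol either way covering eight cases out of ten; of the 374 ranked pairs the ranking survives in 318; single reaction energies are shifted at least twice as much, 8.2 kcal/mol against 0.8 kcal/mol in the median; what is measured is the change of level, not the error of either level.

In this pair the difference changes by 0.5 kcal/mol, within the rule's 1.7 kcal/mol; the ranking is the same both times: the methyl member lies lower at B3LYP-D3(BJ)/def2-SVP and at ωB97M-V/def2-TZVP.

How often such an estimate holds was counted on some computed cases of the class; for further cases it may hold less often.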